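`COc1cc[c:4](-[c:5]2[n:3][o:1][c:6](=O)[o:7]2)o1>>COc1cc[c:4]([N:3]=[C:5]=[O:7])o1.O=[C:6]=[O:1]`

`O=[c:6]1[o:1][n:3][c:5](-[c:4]2ccc(C(F)(F)F)o2)[o:7]1>>O=[C:6]=[O:1].FC(F)(F)c1cc[c:4]([N:3]=[C:5]=[O:7])o1`

The two reactions drawn here belong to one class: read from left to right, each is a loss of carbon dioxide from a dioxazolone to an isocyanate (the Lossen type).

What stays the same in both reactions: a furan carries a dioxazolone ring on one of the two carbons next to the furan oxygen. The dioxazolone is a five-membered ring of one nitrogen, two oxygens and two carbons, with a carbonyl oxygen outside the ring. Going round it by label: C5 is joined to N3 and O7, N3 to O1, O1 to C6, and C6 back to O7, with the carbonyl on C6. Furan carbon C4 is bonded to C5.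

The bond changes are the same for the methoxy member and the trifluoromethyl member. C4-N3 forms; C4-C5, N3-O1 and C6-O7 break. C5-O7 rises to a double bond, and O1-C6 rises to a double bond.

The one thing changed is the group on the other furan carbon next to the ring oxygen: a methoxy group in the methoxy member, a trifluoromethyl group in the trifluoromethyl member. That carbon is bonded to the furan oxygen, which is bonded to C4. The group therefore sits on no atom whose bonds change and on no neighbour of one: it is further off, across the furan from C4.

Each member gives carbon dioxide, built from C6, O1 and the carbonyl oxygen, plus a furyl isocyanate with the chain N3, C5, O7 on C4 and the varied group still in its place.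

No structure is optimised anew for either level: the geometries are those of B3LYP-D3(BJ)/def2-SVP; which barrier is the lower is said only for gaps over 1.0 kcal/mol; for either member a barrier is the height above the reactant at its lowest located minimum; the numbers compared are electronic energies in the gas phase.

At B3LYP-D3(BJ)/def2-SVP the barrier is 38.1 kcal/mol for the methoxy member and 40.8 kcal/mol for the trifluoromethyl member: the methoxy member has the lower barrier, by 2.7 kcal/mol.

At B3LYP-D3(BJ)/def2-TZVP, the methoxy member has a barrier of 34.3 kcal/mol and the trifluoromethyl member one of 36.9 kcal/mol; the gap is 2.6 kcal/mol, and the lower barrier is the methoxy member's.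

With the change of level the methoxy member's barrier moves by -3.8 kcal/mol and the trifluoromethyl member's by -3.9 kcal/mol; the gap between the two, counted as the trifluoromethyl member's barrier less the methoxy member's, changes from +2.7 kcal/mol to +2.6 kcal/mol, by 0.1 kcal/mol.

Over 269 counted pairs, made of 190 reactions of this class, the same change of level moves a barrier by 4.1 kcal/mol in the median and a pair's gap by 0.1 kcal/mol, sizes without sign; eight of ten gaps move by 0.3 kcal/mol or less; of the 63 pairs whose gap is called at B3LYP-D3(BJ)/def2-SVP, the order at B3LYP-D3(BJ)/def2-TZVP is the same in 49, the reverse in none and too close to call in 14; this pair is one of those counted.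

When a further pair of the class is taken up, take the gap at B3LYP-D3(BJ)/def2-SVP as the estimate of the gap at B3LYP-D3(BJ)/def2-TZVP, usually to within 0.3 kcal/mol; a single barrier is another matter: its median move, 4.1 kcal/mol, is at least twice the gap's, 0.1 kcal/mol; how true either level is lies outside these numbers.

This pair's own move of the gap, 0.1 kcal/mol, lies within the 0.3 kcal/mol that covers eight cases of ten; and the order stands: the lower barrier is the methoxy member's at B3LYP-D3(BJ)/def2-SVP and at B3LYP-D3(BJ)/def2-TZVP.

How often such an estimate holds was counted on some computed cases of the class; for further cases it may hold less often.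

On the same geometries the more reliable ωB97M-V/def2-TZVP gives barriers of 42.2 kcal/mol for the methoxy member and 43.6 kcal/mol for the trifluoromethyl member.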